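`N/[CH:7]=[C:1](\O)[N:6]=[C:8]=O`

Which bonds between C1, N6, C7 and C8 have to be made and broken in `N/[CH:7]=[C:1](\O)[N:6]=[C:8]=O>>N[CH:7]1[C:8](=O)[N:6]=[C:1]1O`? The class of this step gathers steps that start from one molecule, drawn from a public data set and recomputed alike, in each of which, as here, a carbon-carbon bond forms, a carbon-nitrogen single bond becomes a double bond, a carbon-carbon double bond becomes a single bond and a carbon-nitrogen double bond becomes a single bond. Of a structure only the changing bonds, and which of them have an atom in common, decide on membership; 10 non-hydrogen atoms is the largest member's size.

What is the starting molecule? It is an open-chain isocyanate, and its chain runs from C7 through C1 and N6 to C8. C7 carries an amino group and one hydrogen and is double-bonded to C1. C1 carries a hydroxyl group and is singly bonded to N6. N6 is double-bonded to C8, and C8 also carries a doubly bound oxygen.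

Which atoms meet? The two ends of that chain, C7 and C8, join. One bond is made and none is lost outright; the other three changes are changes of order. C7-C8 forms. C1-C7 drops to a single bond. C1-N6 rises to a double bond. N6-C8 drops to a single bond.

What is new in the product? It holds a four-membered ring: C7, now a saturated carbon with its amino group and hydrogen, stands next to the ring carbonyl carbon C8, and the hydroxyl group sits on C1, the carbon of a ring imine.

What shape does the path pass through? At the saddle point the reacting atoms form a ring of four atoms.

The geometries come from B3LYP-D3(BJ)/def2-SVP; the barriers, electronic energies in the gas phase, count from the minimum at the reactant end of the path.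

From B3LYP/def2-SVP to B3LYP-D3(BJ)/def2-SVP this step's barrier goes from 32.8 kcal/mol to 32.5 kcal/mol: by -0.3 kcal/mol. That move has a median of -0.3 kcal/mol in its class (289 steps computed alike) and runs from -0.8 kcal/mol to +0.1 kcal/mol in eight of ten: this step lies inside that span.

A small median move, -0.3 kcal/mol: the allowance is what to mind; what carries over to a next step computed alike is the barrier at B3LYP/def2-SVP plus the class's median, with an allowance of 0.5 kcal/mol, as an estimate of the barrier at B3LYP-D3(BJ)/def2-SVP: of the steps counted, eight of ten or more bear that out. Taken as it is, this step's barrier at B3LYP/def2-SVP misses the one at B3LYP-D3(BJ)/def2-SVP by 0.3 kcal/mol; the class's median added gives a sum of 32.5 kcal/mol, 0.0 kcal/mol away: within the allowance. This step is itself among the 289 steps counted.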